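`O=c1o[cH:5][c:7](-c2ccccc2)[cH:1][cH:8]1.Cl[C:9]#[CH:4]>>O=C1O[C@H:5]2[C:7](c3ccccc3)=[CH:1][C@@H:8]1[CH:4]=[C:9]2Cl`

`O=c1o[cH:5][c:7](-c2ccccc2)[cH:1][cH:8]1.[CH:4]#[CH:9]>>O=C1O[C@H:5]2[C:7](c3ccccc3)=[CH:1][C@@H:8]1[CH:4]=[CH:9]2`

The two reactions drawn here belong to one class: read from left to right, each is a Diels-Alder reaction of a 2-pyrone with an alkyne.

The single change between the two structures is the group on C9 of the alkyne: chlorine in the chloro member, hydrogen in the hydrogen member. The rest of the drawings is common to both. The pyrone is a six-membered ring that holds one ring oxygen and, beside it, a carbonyl carbon, with carbons in the remaining four ring positions. Of these, C5 is bonded to the ring oxygen, C8 is bonded to the carbonyl carbon, and C7 carries a phenyl group; C1 lies between C7 and C8. The alkyne consists of C4 and C9 joined by a triple bond, and C4 bears a hydrogen in both members. In each reaction two bonds form, C8-C4 and C5-C9, and no bond breaks as drawn. C4-C9 drops to a double bond, C1-C7 rises to a double bond, and C8-C1 and C7-C5 drop to single bonds. The changed group stands directly on C9, an atom that gains a bond. Each product is a bridged bicyclic lactone. C5 and C8 are its bridgeheads, linked by three two-atom bridges: the ester unit of ring oxygen and carbonyl carbon, C1-C7, and C4-C9. The chlorine of the chloro member stays on C9, beside bridgehead C5.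

No lower barrier is named where the two lie within 1.0 kcal/mol; every barrier below is an electronic energy in the gas phase; the two barriers have the same kind of zero: the separated molecules; both levels use one set of geometries, optimised at B3LYP-D3(BJ)/def2-SVP. The chloro member comes to a barrier of 22.9 kcal/mol at M06-2X/def2-TZVP, the hydrogen member to one of 21.5 kcal/mol; the hydrogen member's is the lower by 1.4 kcal/mol. For the chloro member the barrier at ωB97M-V/def2-TZVP is 21.9 kcal/mol, for the hydrogen member it is 21.4 kcal/mol; at 0.5 kcal/mol apart the two are too close to call. The change from M06-2X/def2-TZVP to ωB97M-V/def2-TZVP moves the chloro member's barrier by -1.0 kcal/mol and the hydrogen member's by -0.1 kcal/mol; taken as the hydrogen member's barrier less the chloro member's, the gap is -1.4 kcal/mol at M06-2X/def2-TZVP and -0.5 kcal/mol at ωB97M-V/def2-TZVP, a move of 0.9 kcal/mol. With 533 pairs of 315 reactions of this class counted, the sizes of the moves have these medians: 0.5 kcal/mol for a barrier, 0.3 kcal/mol for a gap; for eight of ten gaps the move is 0.6 kcal/mol or less; 319 of the pairs have a gap that is called at M06-2X/def2-TZVP: at ωB97M-V/def2-TZVP the order is kept in 273 of these, turned round in none and too close to call in 46; this pair is one of those counted. If a further pair of this class is in question, the gap at M06-2X/def2-TZVP carries over to ωB97M-V/def2-TZVP as it is, within 0.6 kcal/mol in eight cases of ten; the barriers themselves move somewhat further: 0.5 kcal/mol in the median against 0.3 kcal/mol, less than twice as far; none of these numbers says how accurate either level is. Here the gap moves by 0.9 kcal/mol, which is beyond the allowance of 0.6 kcal/mol; the pair's order, called at M06-2X/def2-TZVP, comes too close to call at ωB97M-V/def2-TZVP.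

How often such an estimate holds was counted on some computed cases of the class; for further cases it may hold less often.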